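The reactant of `COC(=O)[C@H]1[C@@H](Cl)[C@@H:5]2[CH:9]=[CH:4][C@H:1]1[C:6](=O)[O:8]2>>O=[C:6]=[O:8].COC(=O)[C@H]1[C@@H](Cl)[CH:5]=[CH:9][CH:4]=[CH:1]1` has two bridgehead carbons, C1 and C5, joined by three bridges of two atoms each: the lactone unit C6-O8, the alkene C4-C9 and a saturated pair of ring carbons. As drawn, from left to right, this step is a retro-Diels-Alder loss of carbon dioxide from the bicyclic adduct of a 2-pyrone and an alkene. C1 bears one hydrogen, the carbonyl carbon C6, the alkene carbon C4 and the ring carbon that carries the methyl ester group. C5 bears one hydrogen, the lactone oxygen O8, the alkene carbon C9 and the ring carbon that carries chlorine. Two bonds break, C1-C6 and C5-O8. C6 and O8 leave as carbon dioxide, in which O8-C6 rises to a double bond. The six-membered carbon ring of the other product has two new double bonds, as C1-C4 and C9-C5 each rise to a double bond, while C4-C9 drops to a single bond. Barriers from the reactant at its lowest located minimum, in electronic energy, in the gas phase, on geometries optimised at B3LYP-D3(BJ)/def2-SVP. Between B3LYP/def2-SVP and B3LYP-D3(BJ)/def2-SVP this step's barrier moves by -0.2 kcal/mol: from 34.8 kcal/mol to 34.6 kcal/mol. Among the 244 steps of its class computed alike the median move is -0.3 kcal/mol; between -0.7 kcal/mol and +0.2 kcal/mol lie eight of ten: this step lies inside that span. The class's median move is small, -0.3 kcal/mol, so it is the allowance that counts; take the barrier at B3LYP/def2-SVP of a next step computed alike and add the median of its class; the barrier at B3LYP-D3(BJ)/def2-SVP should lie within 0.5 kcal/mol of that: in the class itself that held for eight of ten or more of the steps. This step's own two misses: 0.2 kcal/mol with nothing added, 0.1 kcal/mol with the median added (34.5 kcal/mol against 34.6 kcal/mol); the second is within the allowance. This step does not belong to the 244 steps counted. This step's barrier is better taken from ωB97M-V/def2-TZVP, which on the same geometries gives 41.7 kcal/mol.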